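Question: how high is the barrier, and what does the transition state look like, when `C[C:2](Cl)=[C:9]=O` and `COC(=O)OC[CH:5]=[O:7]` combine to `COC(=O)OC[C@H]1OC(=O)[C@]1(C)Cl`?

The forecaster could see the structures, the bonds that change, the level and the medium; it could see no number of the calculation. Partner A is `C[C:2](Cl)=[C:9]=O`, which bears C2 and C9, and partner B is `COC(=O)OC[CH:5]=[O:7]`, which bears C5 and O7. Partner A carries a methyl group and a chlorine on C2, and its C9 is the central carbon, bonded to C2 and to an oxygen. Partner B is an aldehyde with C5 double-bonded to O7, and a methyl carbonate arm stands on the methylene next to C5. The product is drawn with a four-membered ring. The bonds that form are C2-C5 and C9-O7, while C2-C9 and C5-O7 each drop to a single bond.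

The forecaster reasoned that the chlorine made C9 more electrophilic. It expected the lone pair of O7 to approach C9 and C2-C5 to form later along the same path. The forecaster pictured C9-O7 as the shorter bond at the transition state, and it pictured C2-C5 as the longer one. The forecaster argued that the lack of a catalyst and of any gas-phase help for a polar transition state should keep the barrier up, and that the chlorine should hold it down. The forecaster judged that one bond largely formed and the other only beginning would place the transition state at the centre of the path.

Begin with the geometry. The optimised saddle point has C2-C5 at 2.39 Å at the transition state; the forecast of 2.30 Å for C2-C5 is 0.09 Å shorter than the calculated value and counts as a hit. The other forming bond has C9-O7 at 1.81 Å; the forecast of 1.85 Å for C9-O7 is 0.04 Å longer than the calculated value and counts as a hit. The finished ring has C2-C5 at 1.55 Å at the product end of the path and C9-O7 at 1.37 Å.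

The charges are IAO charges and the bond orders are of Wiberg's kind, in the IAO basis, at B3LYP-D3(BJ)/def2-SVP. For the two bonds drawn double in the partners, the saddle point has a C2-C9 bond order of 1.35 at the transition state and a C5-O7 bond order of 1.40. C2-C5 has made 26% of its change in bond order, and C9-O7 has made 38% of its change in bond order. The two forming bonds have made 32% of their change in bond order on average; the blind forecast that the transition state would be central does not hold: this is an early transition state.

The frontier orbitals of the partners are the next question. Partner A has the HOMO of partner A at -6.2 eV at B3LYP-D3(BJ)/def2-SVP and the LUMO of partner A at -1.9 eV at B3LYP-D3(BJ)/def2-SVP. Partner B has the HOMO of partner B at -7.3 eV at B3LYP-D3(BJ)/def2-SVP and the LUMO of partner B at -1.0 eV at B3LYP-D3(BJ)/def2-SVP. The gap from the HOMO of partner A to the LUMO of partner B at B3LYP-D3(BJ)/def2-SVP, 5.2 eV, and the gap from the HOMO of partner B to the LUMO of partner A at B3LYP-D3(BJ)/def2-SVP, 5.3 eV, are about the same.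

Now the energies. The level is ωB97M-V/def2-TZVP//B3LYP-D3(BJ)/def2-SVP in the gas phase and the energies are given in electronic energy, unless something else is named; a barrier is counted from the separated molecules. The path has a single stage, and the ring closure comes with a reaction energy in electronic energy between the separate, relaxed molecules of the two sides at ωB97M-V/def2-TZVP//B3LYP-D3(BJ)/def2-SVP in the gas phase that comes to -39.9 kcal/mol. Distortion and interaction at the saddle point come next. The 23.1 kcal/mol of electronic energy to distort partner A, the 6.9 kcal/mol of electronic energy to distort partner B and the electronic interaction energy of -9.9 kcal/mol between them add up to the barrier of 20.1 kcal/mol in electronic energy above the separated molecules at B3LYP-D3(BJ)/def2-SVP in the gas phase. The final item is the height of the barrier across methods. The barrier in electronic energy above the separated molecules in the gas phase, always with the saddle point and the minima on both sides as optimised at B3LYP-D3(BJ)/def2-SVP, comes to 20.1 kcal/mol at B3LYP-D3(BJ)/def2-SVP, 25.0 kcal/mol at M06-2X/6-311+G(d,p), 22.2 kcal/mol at M06-2X/6-31G(d), 27.3 kcal/mol at ωB97X-D/6-311+G(d,p) and 24.8 kcal/mol at ωB97M-V/def2-TZVP; the blind forecast of 28.0 kcal/mol for the barrier in electronic energy above the separated molecules at ωB97M-V/def2-TZVP//B3LYP-D3(BJ)/def2-SVP in the gas phase lies 3.2 kcal/mol over the calculated value.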